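`C/[CH:8]=[CH:5]/[CH:7]=[CH2:3].CCC/[CH:2]=[N:1]/C`

Read as drawn, both reactions join the diene `[CH2:3]=[CH:7]/[CH:5]=[CH:8]/C`, which has a methyl group on its terminal carbon C8, to an imine with a methyl group on N1. The imines differ in the group on C2: a propyl group in `CCC/[CH:2]=[N:1]/C` and a 1,3-dioxolan-2-yl group in `C/[N:1]=[CH:2]/C1OCCO1`, whose ring carbon bears two oxygens and is bonded directly to C2. With labels, the propyl member is `C/[CH:8]=[CH:5]/[CH:7]=[CH2:3].CCC/[CH:2]=[N:1]/C>>CCC[C@@H:2]1[C@H:8](C)[CH:5]=[CH:7][CH2:3][N:1]1C`, and the 1,3-dioxolan-2-yl member is `C/[CH:8]=[CH:5]/[CH:7]=[CH2:3].C/[N:1]=[CH:2]/C1OCCO1>>C[C@H:8]1[CH:5]=[CH:7][CH2:3][N:1](C)[C@H:2]1C1OCCO1`. Two bonds form, C8-C2 and C3-N1, and they close a six-membered ring of N1, C2, C8, C5, C7 and C3. C2-N1 drops to a single bond, C5-C7 rises to a double bond, and C8-C5 and C7-C3 drop to single bonds. C2 receives a new bond, so the change sits directly on a reacting atom.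

The forecaster reasoned that a propyl group would donate weakly and leave the imine a poorer partner. The forecaster expected the two oxygens of the 1,3-dioxolan-2-yl group to pull electron density through the bonds and lower the imine's accepting orbital. The forecaster concluded that the 1,3-dioxolan-2-yl member would have the lower barrier; it reasoned that electronic activation of the imine would open a noticeable gap.

Unless the sentence names something else, read every energy as electronic energy at ωB97M-V/def2-TZVP on geometries from B3LYP-D3(BJ)/def2-SVP in the gas phase and every barrier as measured from the separated molecules. On the direction of the effect, the blind forecast that the 1,3-dioxolan-2-yl member would have the lower barrier holds: the barrier in electronic energy above the separated molecules at ωB97M-V/def2-TZVP//B3LYP-D3(BJ)/def2-SVP in the gas phase for the 1,3-dioxolan-2-yl member, 26.4 kcal/mol, is lower than that for the propyl member, 27.7 kcal/mol. The blind forecast of 3.0 kcal/mol for the gap by which the 1,3-dioxolan-2-yl member would lie below the other, both barriers taken in electronic energy above the separated molecules at ωB97M-V/def2-TZVP//B3LYP-D3(BJ)/def2-SVP in the gas phase, came out 1.7 kcal/mol too large, which counts as a hit. As a difference between the two members, the barrier in electronic energy above the separated molecules at ωB97M-V/def2-TZVP//B3LYP-D3(BJ)/def2-SVP in the gas phase of the propyl member lies 1.3 kcal/mol above that of the 1,3-dioxolan-2-yl member. The functional used for the geometries gives its own pair of barriers: the barrier in electronic energy above the separated molecules at B3LYP-D3(BJ)/def2-SVP in the gas phase for the propyl member, 22.1 kcal/mol, is higher than that for the 1,3-dioxolan-2-yl member, 18.9 kcal/mol.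

The transition states come next, beginning at C2, the atom that carries the change. C8-C2 at the transition state of the 1,3-dioxolan-2-yl member, 2.15 Å, is shorter than that bond at the transition state of the propyl member, 2.21 Å. At the other end of the forming ring, C3-N1 at the transition state of the 1,3-dioxolan-2-yl member, 2.11 Å, is longer than that bond at the transition state of the propyl member, 2.04 Å. By bond order is meant the Wiberg bond order in the IAO basis, at B3LYP-D3(BJ)/def2-SVP. C8-C2 and C3-N1 are about equally far along at the transition state of the 1,3-dioxolan-2-yl member. The two members are about the same in the mean share of their change in bond order that the two forming bonds have made and the synchronicity, all at the transition state. As for the place of the saddle point on the path, the transition state is central in both members.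

The step ends in the ring products `CCC[C@@H]1[C@H](C)C=CCN1C` and `C[C@H]1C=CCN(C)[C@H]1C1OCCO1`, and the reaction energy in electronic energy between the separate, relaxed molecules of the two sides at ωB97M-V/def2-TZVP//B3LYP-D3(BJ)/def2-SVP in the gas phase for the propyl member, -29.6 kcal/mol, is higher than that for the 1,3-dioxolan-2-yl member, -32.9 kcal/mol.

Which distance at the transition state goes along with the barrier in this pair?

In this pair the lower barrier in electronic energy above the separated molecules at ωB97M-V/def2-TZVP//B3LYP-D3(BJ)/def2-SVP in the gas phase goes with the shorter C8-C2 distance at the transition state.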